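In `N#Cc1cccc([C:9]2=[CH:3][CH2:6][CH:8]=[CH:1][CH2:10]2)c1>>N#Cc1cccc(-[c:9]2[cH:3][cH:6][cH:8][cH:1][cH:10]2)c1.[H][H]`, H6-H10 has to be made, and H6-C6 and C10-H10 have to be broken.

As drawn, from left to right, this step is a loss of dihydrogen from a cyclohexa-1,4-diene to an arene.

What is the reactant? It is a six-membered carbon ring whose atoms run C9, C3, C6, C8, C1, C10 and back to C9. Two double bonds stand in this ring, C3-C9 and C1-C8. The two ring carbons between them, C6 and C10, are methylene groups. C9 carries the one substituent of the ring: a benzene ring with a cyano group in the meta position to the link.

Where do the two departing hydrogens stand? H6 is on C6 and H10 is on C10. These two carbons lie opposite each other across the ring, and each bears one further hydrogen, which stays in place. C3, C8 and C1 bear one hydrogen each, and C9 bears none.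

What becomes of the ring bonds? C6-C3, C6-C8, C9-C10 and C10-C1 are single bonds as drawn in the diene, and each gains double-bond character. C3-C9 and C1-C8 cease to be isolated double bonds.

What is new in the products? The former diene ring is now a second benzene ring, in which C6 and C10 bear one hydrogen each, and it stays linked through C9 to the ring with the cyano group. H6 and H10 leave as one molecule of dihydrogen.

Barriers from the reactant at its lowest located minimum, in electronic energy, in the gas phase, on geometries optimised at B3LYP-D3(BJ)/def2-SVP. -2.2 kcal/mol: by so much this step's barrier moves from B3LYP/def2-SVP, 48.6 kcal/mol, to B3LYP-D3(BJ)/def2-SVP, 46.4 kcal/mol. For that change the class's median is -2.3 kcal/mol over 73 steps computed alike; eight of ten lie between -2.5 kcal/mol and -1.8 kcal/mol; this step lies inside that span. A next step of this class computed alike: its barrier at B3LYP/def2-SVP plus the class's median, give or take 0.5 kcal/mol, is what to expect at B3LYP-D3(BJ)/def2-SVP: it held in eight of ten or more of these steps. For this step the sum is 46.3 kcal/mol and the barrier at B3LYP-D3(BJ)/def2-SVP 46.4 kcal/mol: 0.1 kcal/mol apart, within the allowance.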